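In `CO[C:2]1=[CH:5][C@@H:6](c2ccncc2)[C:3]1=O>>CO[C:2](/[CH:5]=[CH:6]\c1ccncc1)=[C:3]=O`, a methoxy group sits on C2, a carbonyl oxygen on C3, and one hydrogen and a pyridine ring on C6, the ring bound through its carbon opposite the ring nitrogen; C5 bears one hydrogen and no other group. The step drawn here, read from left to right, is an electrocyclic ring opening of a cyclobutenone to a vinylketene. The ring of the reactant has four members, all of them carbon, and it holds one carbon-carbon double bond and one carbonyl group. Going round it, C2 is double-bonded to C5, C5 is singly bonded to C6, C6 is singly bonded to C3, and C3 is singly bonded to C2. The carbonyl carbon C3 thus has two carbon neighbours: C2, with the methoxy group, and C6, with the pyridine ring. C6 is the one saturated ring atom and the one stereocentre drawn in the reactant. One bond breaks in this step: C3-C6, the single bond between the carbonyl carbon and the carbon bearing the pyridine ring. No bond forms between atoms that were unbonded, and no bond of the pyridine ring or of the methoxy group changes as drawn. C2-C5 drops to a single bond. C3-C2 rises to a double bond, and C5-C6 rises to a double bond. The new open chain has C3 bearing its oxygen and C2 through two cumulated double bonds, C2 bearing the methoxy group, and C6 now a planar alkene carbon with its hydrogen and pyridine ring, the new C5-C6 double bond drawn cis, with C2 and the pyridine ring on the same side. Counted from the minimum at the reactant end of the path: electronic energies, gas phase, geometries from B3LYP-D3(BJ)/def2-SVP throughout. Between B3LYP-D3(BJ)/def2-SVP and B3LYP-D3(BJ)/def2-TZVP this step's barrier moves by -1.9 kcal/mol: from 28.5 kcal/mol to 26.6 kcal/mol. For that change the class's median is -1.4 kcal/mol over 95 steps computed alike; eight of ten lie between -1.9 kcal/mol and -1.1 kcal/mol; this step lies at the lower edge of that span. The barrier at B3LYP-D3(BJ)/def2-SVP with the class's median added came within 0.5 kcal/mol of the barrier at B3LYP-D3(BJ)/def2-TZVP in eight of ten or more of these steps: allow for as much on a next step of the class. This step's own sum, 27.1 kcal/mol, misses its barrier at B3LYP-D3(BJ)/def2-TZVP by 0.5 kcal/mol: within the allowance; taken as it is, the barrier at B3LYP-D3(BJ)/def2-SVP misses that at B3LYP-D3(BJ)/def2-TZVP by 1.9 kcal/mol; this step is one of the 95 steps counted.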